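The forecaster in this case had the drawn structures, the bonds that change, the level, the medium and the question asked; it had no number of the calculation. What lay before it was this reaction: `COC(=O)[C:6](C(C)=O)=[N+:9]=[N-:1].c1cc(C[C:2]#[CH:4])co1>>COC(=O)[C@:6]1(C(C)=O)[N:9]=[N:1][CH:4]=[C:2]1Cc1ccoc1`. The step drawn here, read from left to right, is a 1,3-dipolar cycloaddition of a diazo compound to an alkyne. Partner A is `COC(=O)[C:6](=[N+:9]=[N-:1])C(C)=O`, which bears N1, C6 and N9, and partner B is `[CH:4]#[C:2]Cc1ccoc1`, which bears C2 and C4.

The drawing of partner A shows C6 carrying an ester group and an acetyl group, and N9 links C6 to the terminal nitrogen N1. In partner B, C4 is the terminal alkyne carbon and bears a hydrogen, while C2 carries a methylene group that leads to a furan ring. Two bonds must form, C6-C2 and N1-C4, and a ring of five atoms closes through C6, N9, N1, C4 and C2. In the product as drawn, C6-N9 drops to a single bond, C2-C4 is a double bond where the alkyne had a triple one, and C6 is bonded to N9, C2, the ester carbon and the acetyl carbon.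

The forecaster reasoned that the two carbonyl groups on C6 would spread its negative character and leave the dipole a poor carbon nucleophile. The forecaster judged that the alkyne carried no activating group. The forecaster concluded that neither partner was tuned for the other, and that the barrier should stand above that of the simplest diazo and alkyne pairings. Further cost was expected from the heavy substituent that C6 would gain. The forecaster reasoned that bonding between C6 and C2 would be the stronger orbital interaction. It expected C6-C2 to be the shorter forming bond at the transition state and N1-C4 the longer one. The forecaster thought that both forming bonds would still be long and that the alkyne would be partly bent, and it concluded that the transition state would be central.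

The calculation takes up these questions one at a time. The path has a single stage, and the saddle point on it has a single imaginary frequency of 467i cm-1. Energies come next: unless something else is named, an energy here is an electronic energy with zero-point energy at ωB97M-V/def2-TZVP on geometries from B3LYP-D3(BJ)/def2-SVP in the gas phase and a barrier is counted from the complex of the two partners. For the climb itself, one set of structures, the saddle point and the minima on both sides as optimised at B3LYP-D3(BJ)/def2-SVP, gives a barrier in electronic energy with zero-point energy above the complex of the two partners in the gas phase of 24.3 kcal/mol at B3LYP-D3(BJ)/def2-SVP, 26.2 kcal/mol at B3LYP-D3(BJ)/def2-TZVP, 29.3 kcal/mol at M06-2X/6-311+G(d,p), 24.5 kcal/mol at PBE0-D3(BJ)/def2-TZVP and 28.2 kcal/mol at ωB97M-V/def2-TZVP. The blind forecast of 22.0 kcal/mol for the barrier in electronic energy with zero-point energy above the complex of the two partners at ωB97M-V/def2-TZVP//B3LYP-D3(BJ)/def2-SVP in the gas phase proved 6.2 kcal/mol too low. Beyond the saddle point stands a reaction energy that comes to -35.0 kcal/mol in electronic energy with zero-point energy between the minima at the two ends of the path at ωB97M-V/def2-TZVP//B3LYP-D3(BJ)/def2-SVP in the gas phase.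

The geometry of the saddle point is the next matter. The optimised structure has C6-C2 measuring 2.31 Å at the transition state. The forecast of 2.25 Å for C6-C2 proved 0.06 Å too short, which counts as a hit. At the other end of the dipole the same structure has N1-C4 measuring 2.08 Å. The forecast of 2.45 Å for N1-C4 proved 0.37 Å too long. The expectation that C6-C2 would be the shorter forming bond does not hold: N1-C4 is the shorter one. The closed ring has C6-C2 measuring 1.50 Å at the product end of the path and N1-C4 measuring 1.42 Å.

Reaching the saddle geometry costs each partner energy: the electronic distortion energy of partner A at B3LYP-D3(BJ)/def2-SVP in the gas phase, 29.8 kcal/mol, is larger than that of partner B, 12.0 kcal/mol. Against that cost stands an electronic interaction energy of -25.6 kcal/mol between the two distorted partners at the transition state at B3LYP-D3(BJ)/def2-SVP in the gas phase. Among the frontier orbitals, the gap from the HOMO of partner B to the LUMO of partner A at B3LYP-D3(BJ)/def2-SVP, 3.9 eV, is smaller than the gap from the HOMO of partner A to the LUMO of partner B at B3LYP-D3(BJ)/def2-SVP, 7.2 eV.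

The remaining question is how far the bonds have come, and it needs a convention: bond orders are Wiberg bond orders in the IAO basis and charges are IAO charges, at B3LYP-D3(BJ)/def2-SVP. For the forming bonds, the bond order of C6-C2 at the transition state, 0.27, is smaller than that of N1-C4, 0.38. Within the partners, the saddle point has a C6-N9 bond order of 1.19 at the transition state, a C2-C4 bond order of 2.47 and an N9-N1 bond order of 2.27. Measured along the whole path, C6-C2 has made 27% of its change in bond order, and N1-C4 has made 33% of its change in bond order. C6-C2 makes up 50% of the stretching of the two forming bonds in the imaginary mode, and N1-C4 makes up 50% of the stretching of the two forming bonds in the imaginary mode. On average the two forming bonds stand at 30% of their change in bond order at the transition state, alongside a synchronicity of 0.89 at the transition state. The blind forecast that the transition state would be central does not hold: the saddle point is early.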